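The step as drawn is `C1CC(CCC1)CNC([C@H:4](c1ccccc1)N1CCC1=O)=O.c1ccc2c(c1)C([N:1](C2=O)[O:8])=O>>[C:4](N1C(=O)CC1)(C(=O)NCC1CCCCC1)c1ccccc1.c12ccccc2C(=O)[N:1](C1=O)[OH:8]`.

C4 of the substrate bears H4, a phenyl group, an amide carbonyl carbon and a ring nitrogen. That ring nitrogen belongs to a four-membered ring that also holds a carbonyl group, and the amide nitrogen carries a cyclohexylmethyl group. In the phthalimide oxyl, O8 is bonded to N1 alone and is drawn as an oxygen radical. N1 stands between two carbonyl groups, in a five-membered ring fused to a benzene ring.

Which bonds change as drawn? H4-O8 forms and C4-H4 breaks. In the products C4 is drawn as a carbon radical that carries the phenyl group, the amide carbonyl carbon and the ring nitrogen, and O8 carries the former H4. As drawn, the step is a hydrogen atom transfer to the phthalimide N-oxyl radical.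

How long is the bond to H4 in the substrate? The reactant has C4-H4 at 1.10 Å at the reactant end of the path.

At the saddle point, is H4 closer to C4 or to O8? The saddle point shows lengths of 1.31 Å for H4-O8 and 1.27 Å for C4-H4. On the product side stands H4-O8 measuring 0.97 Å at the end of the path.

And N1-O8, the single bond beside O8: how long is it on each side and at the saddle point? The computation shows an N1-O8 length of 1.25 Å at the path's reactant end, N1-O8 measuring 1.32 Å in the transition state and N1-O8 measuring 1.36 Å at the path's product end.

How large is the barrier, and where does the step finish? For the energies, gas-phase free energy (low modes treated after Grimme, at 298 K and 1 atm) is meant, measured from the complex of both partners. The neural network potential OrbMol v2 gave energies and coordinates. The potential stands in for ωB97M-V with def2-TZVPD. Electronic energies were corrected by a small network taught on like steps at the potential's target DFT level. The hydrogen transfer has an activation barrier of 14.3 kcal/mol. The step also carries an energy of reaction of -3.4 kcal/mol from one end of the path to the other, where the products stay together as one complex. The start is one located arrangement of the partners, in one conformer, which need not be the lowest. Not drawn is a hydrogen bond at all three points, from a hydrogen on nitrogen that stays on its atom to a carbonyl oxygen (two bonds from N1). The correction enters the electronic energy only, and the thermal terms are the potential's own.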